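As drawn, `C[S:2]C` carries two methyl groups on S2 and nothing else. In `C[C:4](=[O:9])[O:1][OH:5]` the outer oxygen O5 bears H5 and is joined through O1 to the acyl carbon C4, which holds a methyl group and the carbonyl oxygen O9. The products are `C[S:2](C)=[O:5]` and `C[C:4]([OH:9])=[O:1]`.

Which bonds must change? S2-O5 forms and O5-O1 breaks. O5-H5 breaks and H5-O9 forms, so the hydrogen ends on the former carbonyl oxygen.

What would one expect for the height of the climb? The forecaster reasoned that the methyl groups should make S2 a good nucleophile. It reasoned that the acetyl group would make O5 electrophilic and would stabilise the leaving fragment. The forecaster pictured the moving hydrogen as something that should keep charge from building up. For the energy of the whole reaction, the forecaster argued that a weak oxygen-oxygen bond would be traded for a strong sulfur-oxygen bond.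

A convention comes before any energy: what follows is electronic energy at ωB97M-V/def2-TZVP on geometries from B3LYP-D3(BJ)/def2-SVP in the gas phase wherever nothing else is named, with each barrier counted from the separated molecules.

How high is the saddle point? The calculation finds a 14.8 kcal/mol barrier in electronic energy above the separated molecules at ωB97M-V/def2-TZVP//B3LYP-D3(BJ)/def2-SVP in the gas phase. The blind forecast of 15.0 kcal/mol for the barrier in electronic energy above the separated molecules at ωB97M-V/def2-TZVP//B3LYP-D3(BJ)/def2-SVP in the gas phase was 0.2 kcal/mol too high, which counts as a hit.

As for the two sides of the equation, the blind forecast of -60.0 kcal/mol for the reaction energy in electronic energy between the separate, relaxed molecules of the two sides at ωB97M-V/def2-TZVP//B3LYP-D3(BJ)/def2-SVP in the gas phase was 15.7 kcal/mol too low.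

What does the kind of energy do to the barrier? Zero-point energy is the vibrational energy that a molecule keeps even in its lowest state. With it the same saddle point shows a 14.6 kcal/mol barrier in electronic energy with zero-point energy above the separated molecules at ωB97M-V/def2-TZVP//B3LYP-D3(BJ)/def2-SVP in the gas phase. The enthalpy count comes to a 14.6 kcal/mol barrier in enthalpy above the separated molecules at ωB97M-V/def2-TZVP//B3LYP-D3(BJ)/def2-SVP in the gas phase. Next stands a 24.0 kcal/mol barrier in free energy (harmonic, 1 atm) above the separated molecules at ωB97M-V/def2-TZVP//B3LYP-D3(BJ)/def2-SVP in the gas phase. Treating the low modes differently yields a 25.5 kcal/mol barrier in free energy (low modes after Grimme, 1 atm) above the separated molecules at ωB97M-V/def2-TZVP//B3LYP-D3(BJ)/def2-SVP in the gas phase. Changing the standard state as well leaves a 23.6 kcal/mol barrier in free energy (low modes after Grimme, 1 M) above the separated molecules at ωB97M-V/def2-TZVP//B3LYP-D3(BJ)/def2-SVP in the gas phase.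

What do other levels make of the same geometries? Side by side, on the geometries optimised at B3LYP-D3(BJ)/def2-SVP, the saddle point's and those of the minima on both sides, the barrier in electronic energy above the separated molecules in the gas phase comes to 4.8 kcal/mol at B3LYP-D3(BJ)/def2-SVP, 4.0 kcal/mol at B3LYP-D3(BJ)/def2-TZVP, 17.5 kcal/mol at M06-2X/def2-TZVP, 8.3 kcal/mol at PBE0-D3(BJ)/def2-SVP and 14.8 kcal/mol at ωB97M-V/def2-TZVP. Measured from the geometry's own level, set against B3LYP-D3(BJ)/def2-SVP, M06-2X/def2-TZVP//B3LYP-D3(BJ)/def2-SVP raises the barrier, counted from the separated molecules, by 12.7 kcal/mol, both in electronic energy in the gas phase. In the same comparison, set against B3LYP-D3(BJ)/def2-SVP, PBE0-D3(BJ)/def2-SVP//B3LYP-D3(BJ)/def2-SVP raises the barrier, counted from the separated molecules, by 3.5 kcal/mol, both in electronic energy in the gas phase.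

What does a surrounding medium do? For the first medium, going from the gas phase to a conductor-like polarizable continuum model of toluene at B3LYP-D3(BJ)/def2-SVP, in electronic energy, lowers the barrier, counted from the separated molecules, by 1.8 kcal/mol. For the second, going from the gas phase to a conductor-like polarizable continuum model of acetonitrile at B3LYP-D3(BJ)/def2-SVP, in electronic energy, lowers the barrier, counted from the separated molecules, by 3.5 kcal/mol.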